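Two bonds have to form in `O=[C:2]=[C:1](F)F.CC(C)(C)[C:7]#[C:9]C>>CC(C)(C)[C:7]1=[C:9](C)[C:1](F)(F)[C:2]1=O`: C1-C9 and C2-C7. No bond breaks outright. C1-C2, drawn double, drops to a single bond, and C7-C9, drawn triple, stands double in the product. C1 carries two fluorines and C2 the oxygen; C7 carries the tert-butyl group and C9 the methyl group. The product holds a four-membered ring with a carbonyl group and a carbon-carbon double bond.

As drawn, from left to right, this step is a [2+2] cycloaddition of a ketene with an alkyne to a cyclobutenone.

How high is the barrier of this step? The answer depends on what is counted, and from where, so the convention comes first. Here the level is ωB97M-V/def2-TZVP//B3LYP-D3(BJ)/def2-SVP in the gas phase, energies are told in electronic energy and a barrier is measured from the complex of the two partners, save where something else is named. On that footing the saddle point carries a 5.9 kcal/mol barrier above the complex of the two partners, in electronic energy at ωB97M-V/def2-TZVP//B3LYP-D3(BJ)/def2-SVP in the gas phase.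

Does zero-point energy move that number? With it, the saddle point carries a 5.9 kcal/mol barrier above the complex of the two partners, in electronic energy with zero-point energy at ωB97M-V/def2-TZVP//B3LYP-D3(BJ)/def2-SVP in the gas phase. Going from electronic energy to electronic energy with zero-point energy at B3LYP-D3(BJ)/def2-SVP in the gas phase moves the barrier, counted from the complex of the two partners, by 0.0 kcal/mol: the two values count as about the same.

What does the enthalpy make of it? The enthalpy of activation is the difference in enthalpy between the saddle point and the starting state, with zero-point and thermal terms included. For this step the calculation finds a 4.9 kcal/mol barrier above the complex of the two partners, in enthalpy at ωB97M-V/def2-TZVP//B3LYP-D3(BJ)/def2-SVP in the gas phase. Going from electronic energy to enthalpy at B3LYP-D3(BJ)/def2-SVP in the gas phase moves the barrier, counted from the complex of the two partners, by 1.0 kcal/mol: the two values count as about the same.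

What stands in free energy? With harmonic modes, the saddle point carries an 8.6 kcal/mol barrier above the complex of the two partners, in free energy (harmonic, 1 atm) at ωB97M-V/def2-TZVP//B3LYP-D3(BJ)/def2-SVP in the gas phase. Going from electronic energy to free energy (harmonic, 1 atm) at B3LYP-D3(BJ)/def2-SVP in the gas phase raises the barrier, counted from the complex of the two partners, by 2.7 kcal/mol.

How does the treatment of the low modes bear on this? Treated after Grimme, they give a 7.5 kcal/mol barrier above the complex of the two partners, in free energy (low modes after Grimme, 1 atm) at ωB97M-V/def2-TZVP//B3LYP-D3(BJ)/def2-SVP in the gas phase. Going from electronic energy to free energy (low modes after Grimme, 1 atm) at B3LYP-D3(BJ)/def2-SVP in the gas phase raises the barrier, counted from the complex of the two partners, by 1.6 kcal/mol.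

And the standard state? With the other standard state, the harmonic treatment gives an 8.6 kcal/mol barrier above the complex of the two partners, in free energy (harmonic, 1 M) at ωB97M-V/def2-TZVP//B3LYP-D3(BJ)/def2-SVP in the gas phase. The treatment after Grimme gives a 7.5 kcal/mol barrier above the complex of the two partners, in free energy (low modes after Grimme, 1 M) at ωB97M-V/def2-TZVP//B3LYP-D3(BJ)/def2-SVP in the gas phase.

What do other levels make of the same geometries? Level after level on the same structures (the saddle point and the minima on both sides, from B3LYP-D3(BJ)/def2-SVP), the barrier in electronic energy above the complex of the two partners in the gas phase reads 4.3 kcal/mol at B3LYP-D3(BJ)/def2-SVP, 3.1 kcal/mol at B3LYP-D3(BJ)/6-31G(d), 5.7 kcal/mol at M06-2X/def2-TZVP and 5.9 kcal/mol at ωB97M-V/def2-TZVP. Two of these readings can be set against the geometry's own level. With B3LYP-D3(BJ)/def2-SVP as the reference, B3LYP-D3(BJ)/6-31G(d)//B3LYP-D3(BJ)/def2-SVP gives a barrier, counted from the complex of the two partners, that is 1.2 kcal/mol lower, in electronic energy in the gas phase. Likewise, with B3LYP-D3(BJ)/def2-SVP as the reference, M06-2X/def2-TZVP//B3LYP-D3(BJ)/def2-SVP gives a barrier, counted from the complex of the two partners, that is 1.4 kcal/mol higher, in electronic energy in the gas phase.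

Where does the step lead? The step has a -69.3 kcal/mol reaction energy between the minima at the two ends of the path, in electronic energy at B3LYP-D3(BJ)/def2-SVP in the gas phase. The path has a -71.9 kcal/mol reaction energy between the minima at the two ends of the path, in electronic energy at ωB97M-V/def2-TZVP//B3LYP-D3(BJ)/def2-SVP in the gas phase.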